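`C[C@@H]1[C@@H](C=O)[C@H:8]2[CH:3]=[CH:9][C@@H:4]1[N:7]=[N:6]2>>C[C@@H]1[C@@H](C=O)[CH:8]=[CH:3][CH:9]=[CH:4]1.[N:7]#[N:6]`

`C[C@@H]1[C@@H](CO)[C@H:8]2[CH:3]=[CH:9][C@@H:4]1[N:7]=[N:6]2>>C[C@@H]1[C@@H](CO)[CH:8]=[CH:3][CH:9]=[CH:4]1.[N:7]#[N:6]`

As drawn, from left to right, either reaction is a retro-Diels-Alder loss of dinitrogen from the bridged adduct of an azine and an alkene or allene.

One change separates the two structures: the formyl group of the formyl member is a hydroxymethyl group in the hydroxymethyl member. Everything else in the drawings is the same, and these notes cover both reactions at once. Each reactant is a bridged bicycle. Bridgeheads C4 and C8 are linked by three two-atom bridges: N7-N6, drawn as a nitrogen-nitrogen double bond; C9-C3, drawn as a carbon-carbon double bond; and a saturated pair of unlabelled carbons. C4-N7 and N6-C8 break, and the two nitrogens leave as one molecule. N7-N6 rises to a triple bond. C3-C9 drops to a single bond. C4-C9 and C8-C3 each rise to a double bond. No pair of atoms that is unbonded in the reactant ends up bonded. The changed group sits on the saturated carbon bonded to C8: next to a reacting atom, and on no reacting atom itself. The saturated carbon bonded to C4 carries a methyl group in both members. The products are dinitrogen and a cyclohexadiene ring of six carbons, with the methyl group and the changed group on its two saturated carbons.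

The numbers compared are electronic energies in the gas phase; gaps of 1.0 kcal/mol or less are left uncalled; both levels use one set of geometries, optimised at B3LYP-D3(BJ)/def2-SVP; the zero of both barriers is the reactant at its lowest located minimum.

At B3LYP-D3(BJ)/def2-SVP one finds a barrier of 6.4 kcal/mol for the formyl member and of 8.0 kcal/mol for the hydroxymethyl member: the two lie 1.6 kcal/mol apart, and the formyl member has the lower barrier.

The barriers at B3LYP-D3(BJ)/def2-TZVP are 5.2 kcal/mol for the formyl member and 6.0 kcal/mol for the hydroxymethyl member: the two lie 0.8 kcal/mol apart, too close to call.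

The change from B3LYP-D3(BJ)/def2-SVP to B3LYP-D3(BJ)/def2-TZVP moves the formyl member's barrier by -1.2 kcal/mol and the hydroxymethyl member's by -2.0 kcal/mol: the gap (the hydroxymethyl member's barrier less the formyl member's) goes from +1.6 kcal/mol to +0.8 kcal/mol and so moves by 0.8 kcal/mol.

For the 416 pairs counted in this class, which 385 reactions make up, a gap moves by 0.1 kcal/mol in the median where a barrier moves by 1.3 kcal/mol (sizes alone), and by 0.3 kcal/mol or less in eight pairs of ten; where the gap is called at B3LYP-D3(BJ)/def2-SVP, in 71 pairs, the order holds at B3LYP-D3(BJ)/def2-TZVP in 55, turns in none and is too close to call in 16; this pair is among those counted.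

If a further pair of this class is in question, carry the gap over from B3LYP-D3(BJ)/def2-SVP to B3LYP-D3(BJ)/def2-TZVP unchanged and allow 0.3 kcal/mol, which covers eight cases of ten; the barriers themselves move at least twice as far: 1.3 kcal/mol in the median against 0.1 kcal/mol; none of these numbers says how accurate either level is.

For this pair the gap's move is 0.8 kcal/mol: beyond the 0.3 kcal/mol that covers eight cases of ten; the pair's order, called at B3LYP-D3(BJ)/def2-SVP, comes too close to call at B3LYP-D3(BJ)/def2-TZVP.

How often such an estimate holds was counted on some computed cases of the class; for further cases it may hold less often.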